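`c1ccc(O[C@@H:3]([O:2][CH:9]=[CH2:1])[CH:8]=[CH2:5])cc1`

Let us start with the bonds. C1-C5 forms, joining the two methylene ends, and O2-C3 breaks, which cuts the vinyloxy oxygen away from the carbon that also bears the phenoxy group. Around these two events the drawing shifts everything else by one position. C9-O2 rises to a double bond and becomes the aldehyde. C3-C8 rises to a double bond and becomes the new enol ether. C1-C9 drops to a single bond, and C8-C5 drops to a single bond. We write the reactant as `c1ccc(O[C@@H:3]([O:2][CH:9]=[CH2:1])[CH:8]=[CH2:5])cc1` and the product as `c1ccc(O/[CH:3]=[CH:8]/[CH2:5][CH2:1][CH:9]=[O:2])cc1`, and we see that the phenyl ring and its oxygen are carried along on C3 unchanged.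

If we trace the reacting atoms on the board, C1, C9, O2, C3, C8, C5 and back to C1, they close a ring of six atoms at the saddle point, and the optimised saddle point has it as a chair. The saddle point and the minima on both sides of it are optimised at B3LYP-D3(BJ)/def2-SVP in the gas phase; every other level we look at is a single point on those geometries.

Now the questions. How high is the barrier at the geometry's own level? What do the other levels give for the same step, and what does each give for the reaction energy?

A word on bookkeeping: what follows is electronic energy at B3LYP-D3(BJ)/def2-SVP in the gas phase wherever nothing else is named, with each barrier counted from the reactant at its lowest located minimum. For the way to the chair we then write a barrier in electronic energy above the reactant at its lowest located minimum at B3LYP-D3(BJ)/def2-SVP in the gas phase that comes to 24.4 kcal/mol. For the way from vinyl acetal to aldehyde the calculation finds a reaction energy of -15.9 kcal/mol in electronic energy between the separate, relaxed molecules of the two sides at B3LYP-D3(BJ)/def2-SVP in the gas phase.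

We keep the name in front and change the basis set. The next single points yield a barrier in electronic energy above the reactant at its lowest located minimum at B3LYP-D3(BJ)/6-31G(d)//B3LYP-D3(BJ)/def2-SVP in the gas phase that comes to 23.4 kcal/mol. As for the shift, set against B3LYP-D3(BJ)/def2-SVP, B3LYP-D3(BJ)/6-31G(d)//B3LYP-D3(BJ)/def2-SVP moves the barrier, counted from the reactant at its lowest located minimum, by 1.0 kcal/mol, which counts as about the same, both in electronic energy in the gas phase. Its companion number is a reaction energy of -16.4 kcal/mol in electronic energy between the separate, relaxed molecules of the two sides at B3LYP-D3(BJ)/6-31G(d)//B3LYP-D3(BJ)/def2-SVP in the gas phase.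

Then the triple-zeta basis set, where we get a barrier in electronic energy above the reactant at its lowest located minimum at B3LYP-D3(BJ)/def2-TZVP//B3LYP-D3(BJ)/def2-SVP in the gas phase that comes to 23.3 kcal/mol. Between the two sides we note a reaction energy of -15.6 kcal/mol in electronic energy between the separate, relaxed molecules of the two sides at B3LYP-D3(BJ)/def2-TZVP//B3LYP-D3(BJ)/def2-SVP in the gas phase.

The remaining level on our board has a barrier in electronic energy above the reactant at its lowest located minimum at ωB97X-D/def2-TZVP//B3LYP-D3(BJ)/def2-SVP in the gas phase that comes to 30.8 kcal/mol. Beside it stands a reaction energy of -16.8 kcal/mol in electronic energy between the separate, relaxed molecules of the two sides at ωB97X-D/def2-TZVP//B3LYP-D3(BJ)/def2-SVP in the gas phase. For the barrier, set against B3LYP-D3(BJ)/def2-SVP, ωB97X-D/def2-TZVP//B3LYP-D3(BJ)/def2-SVP raises the barrier, counted from the reactant at its lowest located minimum, by 6.4 kcal/mol, both in electronic energy in the gas phase.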